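`c1cc(n[nH]1)-c1n[nH:2][c:7]2[c:3](-[c:9]3[c:5]4[cH:1]cccc4cc[cH:6]3)[cH:8]nn2c1=O`
`c1(C#N)c([n:12][n:17]2[c:13](-[c:16]3[cH:11]ccc4cccc[c:18]34)[cH:14]cnc12)-c1ccccc1`

A: Here a five-membered ring shares an edge with a six-membered ring that carries a carbonyl and a pyrazole ring, and its C3 is bonded to C9 of a naphthalene: `c1cc(n[nH]1)-c1n[nH:2][c:7]2[c:3](-[c:9]3[c:5]4[cH:1]cccc4cc[cH:6]3)[cH:8]nn2c1=O`, compound P.

B: Mine runs the other way round: a six-membered ring shares an edge with a five-membered ring carrying a nitrile and a phenyl, and its C13 is bonded to C16 of a naphthalene: `c1(C#N)c([n:12][n:17]2[c:13](-[c:16]3[cH:11]ccc4cccc[c:18]34)[cH:14]cnc12)-c1ccccc1`, compound Q.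

A: Each shows the passage of two joined aromatic rings through one plane.

B: Alike at the moving part: each naphthalene joins through the carbon beside its ring junction. Different there: the partner ring is five-membered at C3 and six-membered at C13.

A: The origin of both energies and geometries is a neural network potential named OrbMol v2.

B: Of the four atoms beside the axis of compound P, C8 bears a hydrogen, C7 belongs to a fused ring, C6 bears a hydrogen and C5 belongs to a fused ring. Around C13-C16 of compound Q, C14 bears a hydrogen, N17 belongs to a fused ring, C11 bears a hydrogen and C18 belongs to a fused ring.

A: Look one atom further out. In compound P a ring nitrogen bonded to C7 bears H2, while in compound Q the atom bonded to N17 is N12, a bare ring nitrogen.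

B: The molecules differ in more than the groups beside the axis.

A: What does the crossing cost the first molecule?

B: Gas-phase electronic energy is meant, counted from the starting minimum. That scale gives a 10.2 kcal/mol barrier for compound P. Each barrier comes from one starting conformer only.

A: Going through the plane brings C7 of compound P past C6 and C8 past C5. At the top of the barrier the twist about C3-C9 of compound P comes to 3°; it is about 55° in the starting form and about 55° in the final form.

B: H2 sits on the ring nitrogen and H6 on C6. On the edge where C7 of compound P faces C6, the closest contact at the top of the barrier is H2···H6 at 1.70 Å. H8 sits on C8 and H1 on the naphthalene carbon bonded to C5. On the edge where C8 of compound P faces C5, the closest contact at the top of the barrier is H8···H1 at 1.76 Å.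

A: How do the bonds at the axis respond?

B: The angle C3-C9-C5 of compound P is 121° in the starting form, 124° at the top of the barrier and 121° in the final form. In the starting form C3-C9 of compound P is 1.47 Å, at the top of the barrier 1.48 Å, in the final form 1.47 Å.

A: Where does the turn end?

B: End minus start of compound P is 0.1 kcal/mol, too little to call one the lower.

A: Now the second molecule: what does its crossing cost?

B: Here the count gives a climb of 15.5 kcal/mol to the saddle point for compound Q. In the flat form of compound Q N17 lines up with C11, and C14 with C18. The twist of one ring against the other of compound Q reads 11° at the top of the barrier, against about 60° in the starting form and about 60° in the final form.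

A: Which atoms meet on the N17 edge?

B: H11 sits on C11, and N12 is bonded to N17. Where N17 of compound Q passes C11, N12···H11 closes to 1.98 Å at the top of the barrier.

A: The potential approximates ωB97M-V in def2-TZVPD.

B: The end minus the start of compound Q comes to 0.1 kcal/mol, and the two count as level.

A: Each molecule has a single located transition state here, and more may exist.

B: Side by side, which one climbs higher?

A: The barrier of compound Q is 5.3 kcal/mol higher than that of compound P.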